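`C=[C:1]1[CH2:6][CH:8]1C(N)(N)N`

Student: What happens to the atoms of this small ring when it opens to a chain, and how high is the barrier of the step?

Tutor: Begin with the ring of four reacting atoms at the saddle point, C1, H6, C6 and C8, in the reaction `C=[C:1]1[CH2:6][CH:8]1C(N)(N)N>>C=[CH:1]/[CH:6]=[CH:8]/C(N)(N)N`. The steps of one class all share one pattern of changing bonds between the same elements; in this step a carbon-hydrogen bond forms, a carbon-carbon bond breaks, a carbon-hydrogen bond breaks and a carbon-carbon single bond becomes a double bond; the members are steps that start from one molecule, taken from two public data sets and computed anew. The sorting looks at the changing bonds and at which of them share an atom, at nothing beyond in the molecule; the members hold up to 10 non-hydrogen atoms.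

Now the reactant. It is a cyclopropane, and C1, C6 and C8 are the three atoms of its ring. C1 carries no hydrogen and bears a methylene group through an exocyclic double bond. C6 is a ring methylene carbon, with H6 and one further hydrogen on it. C8 has one hydrogen and bears a carbon that carries three amino groups. No atom has a formal charge in either structure as drawn.

Now the changes. C6-H6 breaks and C1-H6 forms, which places H6 on the carbon that holds the methylene group. C8-C1 breaks, and the three-membered ring is lost with it. C8-C6 rises to a double bond, and the product is an open-chain diene in which C1 bears the former H6 beside its methylene group, C6 bears one hydrogen, and C8 bears one hydrogen and the carbon with the three amino groups.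

B3LYP-D3(BJ)/def2-SVP for energies, geometries and harmonic frequencies alike, an ideal gas at 298.15 K and 1 atm; in this class one molecule passes through the saddle point, and barriers count from the minimum at the reactant end of the path. A free energy of activation holds more than the electronic barrier: the changes in zero-point energy and thermal enthalpy, and the entropy change times minus the temperature. For this step the calculation gives 76.3 kcal/mol in electronic energy and 73.2 kcal/mol in free energy: its correction is -3.1 kcal/mol. 270 steps of the class are counted: their median correction is -3.1 kcal/mol, and four of five run from -6.1 kcal/mol to -2.0 kcal/mol; this step's correction lies inside that range. A margin of 3.0 kcal/mol around the electronic barrier less 3.1 kcal/mol took in at least four in five of these steps: keep it for a further step. For this step the median correction gives 73.2 kcal/mol, the computed barrier 73.2 kcal/mol: a gap of 0.0 kcal/mol, inside the margin.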